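Question: for the loss of `C[S:9][OH:7]` from the sulfoxide `C[S@@:9](=[O:7])[CH2:5][CH2:3]C#N`, describe how the changing bonds stand along the reaction path, where the transition state lies and how high the barrier is.

Answer. The bonds change within a ring of five atoms: H3, C3, C5, S9 and O7. In the labelled reactant `C[S@@:9](=[O:7])[CH2:5][CH2:3]C#N` the ring is closed on four sides. H3 is bonded to C3, C3 to C5, C5 to S9, and S9 to O7. The fifth side, between O7 and H3, is open. C3 also carries the cyano group, and S9 carries a methyl group that takes no part.

The products are `C[S:9][OH:7]` and `N#C[CH:3]=[CH2:5]`. Reading them against the reactant gives the list of changes. H3-O7 forms. H3-C3 breaks. C5-S9 breaks. C3-C5 rises to a double bond, and S9-O7 drops to a single bond. The hydrogen thus passes from carbon to oxygen, sulfur leaves its carbon, and the molecule falls into two fragments, all in the same step.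

Three things are open. How do the three bonds stand at the reactant end and at the product end of the stretch in which they change? Do the two bonds to H3 change together or one after the other? Where on that stretch does the transition state lie, and how high is it?

Two conventions are needed for what comes next. For the energies, the level is B3LYP-D3(BJ)/def2-SVP in the gas phase and the energies are given in electronic energy, unless something else is named; a barrier is counted from the minimum at the reactant end of the path. For the bonds, bond orders are Wiberg bond orders in the IAO basis and charges are IAO charges.

Start at the reactant end and look at the open side of the ring, the distance from O7 to H3, and at the two bonds that are to break. The calculation gives the following: 1% into the stretch of the path in which the bonds change, the electronic energy at B3LYP-D3(BJ)/def2-SVP in the gas phase stands at 3.3 kcal/mol above the minimum at the reactant end of the path; H3-O7 is 1.83 Å long (bond order 0.08), H3-C3 is 1.12 Å long (0.83), C5-S9 is 1.96 Å long (0.80).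

The hydrogen sits between its old partner C3 and its new partner O7, and the question of sequence concerns these two bonds. According to the calculation, along the path H3-C3 and H3-O7 change together.

Next comes the top of the path. On its position, the calculation finds that the transition state lies at 35% of the stretch of the path in which the bonds change. For its height the calculation gives a barrier of 18.6 kcal/mol in electronic energy above the minimum at the reactant end of the path at B3LYP-D3(BJ)/def2-SVP in the gas phase. A second level on the same geometry gives a barrier of 26.4 kcal/mol in electronic energy above the minimum at the reactant end of the path at M06-2X/def2-TZVP//B3LYP-D3(BJ)/def2-SVP in the gas phase.

What remains is the product end. There the things to look at are the bond from O7 to H3, the distance of H3 from the carbon it has left, and the separation of sulfur from C5, which tells how the two fragments stand to each other. By the calculation, 98% into the stretch of the path in which the bonds change, the electronic energy at B3LYP-D3(BJ)/def2-SVP in the gas phase stands at 6.4 kcal/mol above the minimum at the reactant end of the path; H3-O7 is 0.98 Å long (bond order 0.81), H3-C3 is 2.05 Å long (0.05), C5-S9 is 2.77 Å long (0.14).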